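I start at the reactant end of the path, where every bond is still as drawn. I write the reaction down: `[CH:5]#[N+:3][CH2-:2].CC[C:8](C1CC1)=[O:4]>>CC[C@@:8]1(C2CC2)[CH:5]=[N:3][CH2:2][O:4]1`.

I take the left partner. In `[CH:5]#[N+:3][CH2-:2]`, C5 carries one hydrogen and a triple bond to N3. N3 bears the formal plus charge. C2 is the methylene end and bears the formal minus charge. So this partner is a chain of three atoms, C5, N3 and C2, with carbon at both ends.

Now the right partner. In `CC[C:8](C1CC1)=[O:4]`, C8 is the carbonyl carbon and O4 is its oxygen. C8 also carries an ethyl group and a cyclopropyl ring. That is the cast.

As drawn, from left to right, this step is a 1,3-dipolar cycloaddition of a nitrile ylide to a carbonyl group.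

Then the other side. I look at `CC[C@@:8]1(C2CC2)[CH:5]=[N:3][CH2:2][O:4]1`. C5 is now bonded to C8, and C2 is now bonded to O4. Two bonds form: C5-C8 and C2-O4. The product holds a five-membered ring. I walk round it: C8, C5, N3, C2, O4, and back to C8. C8-O4 drops to a single bond. C5 and N3 share a double bond in the drawing, and the formal charges on N3 and C2 are gone. C8 keeps its ethyl group and its cyclopropyl ring, and it now has four different neighbours.

That is all the drawings give me. From here I need numbers, and I fix the terms. For energies, unless the sentence names something else, read every energy as electronic energy at B3LYP-D3(BJ)/def2-SVP in the gas phase and every barrier as measured from the complex of the two partners. For bonds, by bond order is meant the Wiberg bond order in the IAO basis, by charge the IAO charge.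

Now to the path. I fix my eye on C5-C8 and C2-O4. 26% of the way along the stretch of the path in which the bonds change, the electronic energy at B3LYP-D3(BJ)/def2-SVP in the gas phase lies 8.9 kcal/mol above the complex of the two partners; C5-C8 measures 2.27 Å (bond order 0.22), C2-O4 measures 2.52 Å (0.08).

With C5-C8 and C2-O4 still in view, where does the transition state lie? The transition state lies at 41% of the stretch of the path in which the bonds change.

How high is the barrier to C5-C8 and C2-O4? The calculation gives a barrier of 10.7 kcal/mol at B3LYP-D3(BJ)/def2-SVP in the gas phase, in electronic energy, above the complex of the two partners. Right beside it stands a barrier of 10.9 kcal/mol at ωB97M-V/def2-TZVP//B3LYP-D3(BJ)/def2-SVP in the gas phase, in electronic energy, above the complex of the two partners.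

How far have C5-C8 and C2-O4 changed at the transition state? The two forming bonds have made 30% of their change in bond order at the transition state, on average: by that measure (under 40% early, over 60% late) it is early; where it lies on the way, in per cent of the stretch, is another measure.

I move on along the path and stay with C5-C8 and C2-O4. 77% of the way along the stretch of the path in which the bonds change, the electronic energy at B3LYP-D3(BJ)/def2-SVP in the gas phase lies 10.9 kcal/mol below the complex of the two partners; C5-C8 measures 1.60 Å (bond order 0.89), C2-O4 measures 1.98 Å (0.63). From the point at 77% of that stretch the energy has 32.1 kcal/mol yet to fall to the minimum at the product end of the path. In the calculation, the step has a -43.0 kcal/mol reaction energy at B3LYP-D3(BJ)/def2-SVP in the gas phase, in electronic energy, between the minima at the two ends of the path. B3LYP-D3(BJ)/def2-SVP puts this step's reaction energy too high: on the same geometries ωB97M-V/def2-TZVP gives -50.1 kcal/mol.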